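The problem I set myself: `C[C@@H:4]([OH:9])[C@H:8](N)[CH:7]=O>>C/[CH:4]=[CH:8]\N.O=[CH:7][OH:9]`. How high is the barrier of this step, and how long are C7-O9, C8-C7 and C4-O9 at the transition state? The convention of the answer: energies are given in electronic energy at B3LYP-D3/TZVP in the gas phase, unless something else is named, and a barrier is counted from the reactant as the data set optimised it on its own. The energies are the RGD1 data set's own, at B3LYP-D3/TZVP; the set assigned the saddle point to this reaction with a trained classifier and reports no path followed from it at a DFT level; bond orders and charges are ours, at B3LYP-D3(BJ)/def2-SVP on the data set's geometries.

I read the reactant, `C[C@@H:4]([OH:9])[C@H:8](N)[CH:7]=O`. C4 carries a methyl group and the hydroxyl oxygen O9. C8 sits next to it and carries the amino group and the aldehyde carbon C7. That gives me a chain O9, C4, C8, C7.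

Now the products. One is the enamine `C/[CH:4]=[CH:8]\N`. The other is formic acid, `O=[CH:7][OH:9]`. In formic acid O9 is bonded to C7, and it still holds its hydrogen. So the bookkeeping is clear. C7-O9 forms. C8-C7 breaks. C4-O9 breaks. C4-C8 rises to a double bond. No hydrogen changes its partner.

What kind of transition state is this? The four reacting atoms are O9, C4, C8 and C7, and the new bond closes the chain. The reacting atoms form a ring of four atoms at the saddle point. I commit to that.

What are the three distances in that ring? The calculation gives C7-O9 at 1.62 Å and C8-C7 at 1.80 Å and C4-O9 at 2.00 Å at the transition state.

How far has each bond changed at the saddle point? I need a yardstick: by bond order is meant the Wiberg bond order in the IAO basis, by charge the IAO charge, at B3LYP-D3(BJ)/def2-SVP on the data set's geometries. On the new bond, C7-O9 has made 57% of its change in bond order at the transition state. On the two breaking bonds, C8-C7 has made 39% of its change in bond order, and C4-O9 has made 66% of its change in bond order. How do the two carbon-oxygen bonds stand against the carbon-carbon bond? C7-O9 is further along than C8-C7 at the transition state, and at the transition state, C8-C7 is less advanced than C4-O9. And the bond that turns double? The calculation shows a C4-C8 bond order of 1.22 at the transition state.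

Where does the saddle point stand between the two sides? By the calculation, on average the three forming and breaking bonds stand at 54% of their change in bond order, and the saddle point is central. How evenly do the bonds share the change? The calculation gives a synchronicity of 0.86 at the transition state.

Now the height. What does a four-membered ring with three bonds in play cost? The calculation gives a 55.7 kcal/mol barrier in electronic energy at B3LYP-D3/TZVP in the gas phase (above the reactant as the data set optimised it on its own).

How do the two sides compare in energy? The calculation gives a reaction energy of 3.0 kcal/mol in electronic energy at B3LYP-D3/TZVP in the gas phase (between the molecules of the two sides, each as the data set optimised it on its own). And the way back, enamine plus formic acid? For that the calculation gives a reverse barrier of 52.6 kcal/mol in electronic energy at B3LYP-D3/TZVP in the gas phase (above the separate products, each as the data set optimised it on its own).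

Answer: a barrier of 55.7 kcal/mol in electronic energy at B3LYP-D3/TZVP in the gas phase (above the reactant as the data set optimised it on its own); C7-O9 at 1.62 Å and C8-C7 at 1.80 Å and C4-O9 at 2.00 Å at the transition state.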